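I start with the drawing and nothing else. The step as drawn is `c1ccc([N-:9][N+:4]#[CH:1])cc1.c1coc([CH:6]=[O:3])n1>>c1ccc([N:9]2[N:4]=[CH:1][O:3][C@@H:6]2c2ncco2)cc1`. On the left, C1 carries one hydrogen and is triple-bonded to N4. N4 bears the formal positive charge. N9, next to it, bears the formal negative charge and carries the phenyl ring. That is the first partner. In the second partner, C6 is the aldehyde carbon. It carries one hydrogen, is double-bonded to O3, and is joined to the oxazole ring at the ring carbon between that ring's oxygen and nitrogen.

As drawn, from left to right, this step is a 1,3-dipolar cycloaddition of a nitrile imine to a carbonyl group.

Now the bonds. Two bonds form: C1-O3 and N9-C6. O3-C6 drops to a single bond. C1-N4 is drawn triple on the left and double on the right. On the right, N9 still holds the phenyl ring, C6 still holds the oxazole ring and its hydrogen, and C1 still holds its hydrogen. The formal charges are gone. The product contains a new five-membered ring, so I have my two partners joined at both ends. That settles what the drawing can tell me. The rest I take from the calculation, along the path.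

I fix the terms now. The level is B3LYP-D3(BJ)/def2-SVP in the gas phase and the energies are given in electronic energy, unless something else is named; a barrier is counted from the complex of the two partners. Charges are IAO charges and bond orders are Wiberg bond orders in the IAO basis.

I watch C1 and O3, and N9 and C6. Where do these pairs stand near the start of the stretch? At 2% of the stretch of the path in which the bonds change the electronic energy at B3LYP-D3(BJ)/def2-SVP in the gas phase is 3.3 kcal/mol above the complex of the two partners, with C1-O3 at 2.50 Å (bond order 0.05), N9-C6 at 2.57 Å (0.08).

Where does the transition state lie? The transition state lies at 35% of the stretch of the path in which the bonds change. Judged by how far the bond changes have come, the transition state is early.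

How high is it? The calculation finds a barrier of 8.9 kcal/mol in electronic energy above the complex of the two partners at B3LYP-D3(BJ)/def2-SVP in the gas phase. Beside it stands a barrier of 10.1 kcal/mol in electronic energy above the complex of the two partners at ωB97M-V/def2-TZVP//B3LYP-D3(BJ)/def2-SVP in the gas phase.

I note one plain statement on the shape of the path. Along the path the bonds change in one stage.

Beyond the saddle point I return to C1-O3 and N9-C6. Where do they stand on the far side? At 74% of the stretch of the path in which the bonds change the electronic energy at B3LYP-D3(BJ)/def2-SVP in the gas phase is 15.6 kcal/mol below the complex of the two partners, with C1-O3 at 1.41 Å (bond order 0.96), N9-C6 at 1.99 Å (0.60).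

At 74% of that stretch the path is not yet at its end: the energy there lies 25.8 kcal/mol above the minimum at the product end of the path. The calculation gives a reaction energy in electronic energy between the minima at the two ends of the path at B3LYP-D3(BJ)/def2-SVP in the gas phase that comes to -41.4 kcal/mol.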